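What the structures show at once is which groups sit on the reacting atoms, and the reaction as drawn is `CC[C:4](=[O:7])/[CH:2]=[C:1](/C)[O:9][C:3](=O)c1ccc(Br)cc1>>CC/[C:4]([O:7][C:3](=O)c1ccc(Br)cc1)=[CH:2]/[C:1](C)=[O:9]`. On the left, C4 bears an ethyl group and is doubly bonded to O7, which makes it a ketone carbon. C4 is also joined to C2, a carbon that bears one hydrogen, and C2 is doubly bonded to C1. C1 bears a methyl group and the oxygen O9. O9 is joined in turn to C3, the carbonyl carbon of an acyl group. The other substituent on C3 is a benzene ring, with a bromine para to the point where C3 is attached.

As drawn, from left to right, this step is a 1,5-shift of an acyl group between the two oxygens of an enol ester of a 1,3-dicarbonyl compound.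

The group that moves is the para-bromobenzoyl group, and C3 is the atom at which it is attached to either oxygen. One bond forms, O7-C3, and one bond breaks, O9-C3. C3 keeps its aryl ring and its carbonyl oxygen in both structures, and neither of these two appears among the bonds that change. The chain between the two oxygens is rewritten. C4-C2 rises to a double bond, and C1-O9 rises to a double bond. O7-C4 drops to a single bond, and C2-C1 drops to a single bond.

The product, `CC/[C:4](=[CH:2]/[C:1](C)=[O:9])[O:7][C:3](=O)c1ccc(Br)cc1`, can be read in the same way. C4 still bears its ethyl group, but it is now the enol carbon, singly bonded to O7, and O7 carries the acyl group. C1 still bears its methyl group, but it is now a ketone carbon, doubly bonded to O9. C2 still bears its one hydrogen and now stands in a double bond to C4.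

Each side therefore holds one ketone and one enol ester on the same carbon chain. The two sides differ in which end of that chain carries the acyl group. The two ends themselves differ in their alkyl groups, ethyl at C4 and methyl at C1, and that is the one difference between the two oxygen sites as drawn.

Energies are electronic, at B3LYP-D3(BJ)/def2-SVP in the gas phase, counted from the minimum at the reactant end of the path; how far a bond has come means the share made of its change in Wiberg bond order between the path's two ends. 15.3 kcal/mol is the barrier, +0.5 kcal/mol the reaction energy. At the saddle point O7-C3 measures 1.71 Å (bond order 0.50) and O9-C3 measures 1.71 Å (bond order 0.50). On the mean the two forming and breaking bonds have come 50% of their way at the saddle point; the 73 steps of its class computed alike show a median of 50%, eight of ten between 49% and 51%: this step lies at that median. Halved at the median of their reaction energies, +0.3 kcal/mol, these steps show a median of 50% at the saddle points of the half with the lower reaction energies and of 51% in the other half: within a point of each other: in this class the two halves do not part; this step is of the half with the higher reaction energies. Three classes, computed alike and ordered by their median reaction energies, each with that median and, behind it, the median of how far the bonds have come at its saddle points: a 1,3-dipolar cycloaddition of an azimine to an alkyne, 158 steps: -51.5 kcal/mol, 30%; a [3,3]-sigmatropic rearrangement of an allylic imidate to an amide (the Overman type), 90 steps: -19.1 kcal/mol, 45%; this step's class, 73 steps: +0.3 kcal/mol, 50%. Eight of ten or more of the steps of this step's class keep within one point of its median; allow for as much on a next step of the class.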